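`C[CH:3]=[N+:4]=[N-:7].Clc1ccccc1C[C:5]#[CH:9]>>C[C@@H:3]1[N:4]=[N:7][C:5](Cc2ccccc2Cl)=[CH:9]1`

`[CH2:3]=[N+:4]=[N-:7].Clc1ccccc1C[C:5]#[CH:9]>>Clc1ccccc1C[C:5]1=[CH:9][CH2:3][N:4]=[N:7]1`

The two reactions drawn here belong to one class: read from left to right, each is a 1,3-dipolar cycloaddition of a diazo compound to an alkyne.

Both reactions use the same alkyne, whose triple bond joins C5 and C9: C9 is the terminal carbon and carries a hydrogen, while C5 carries a methylene link to a benzene ring with chlorine on the ring carbon next to that link. The other partner is a diazo compound, a chain of C3, N4 and N7, in which N4 is the central nitrogen with a positive formal charge and N7 the terminal nitrogen with a negative one. In both members C3-C9 forms and N7-C5 forms, and no drawn bond breaks. In the same step C3-N4 drops to a single bond and C9-C5 drops to a double bond. The one group that differs sits on C3, an atom that gains a bond: the methyl member, from diazoethane, has a methyl group there, and the hydrogen member, from diazomethane, has a hydrogen. Each product is a neutral ring of five atoms, C3, N4, N7, C5 and C9, with a double bond between N4 and N7 and another between C5 and C9. C3 is the saturated ring carbon, a stereocentre in the methyl member's product and a methylene in the hydrogen member's.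

The numbers compared are electronic energies in the gas phase; no lower barrier is named where the two lie within 1.0 kcal/mol; a barrier means, for both members, the height above the separated molecules; the energies at both levels rest on the geometries optimised at B3LYP-D3(BJ)/def2-SVP.

At B3LYP/def2-SVP the barrier is 17.5 kcal/mol for the methyl member and 18.9 kcal/mol for the hydrogen member: the two lie 1.4 kcal/mol apart, and the methyl member has the lower barrier.

At B3LYP-D3(BJ)/def2-SVP the calculation gives 11.6 kcal/mol for the methyl member and 13.9 kcal/mol for the hydrogen member; the gap is 2.3 kcal/mol, and the lower barrier is the methyl member's.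

The barriers move by -5.9 kcal/mol for the methyl member and by -5.0 kcal/mol for the hydrogen member between B3LYP/def2-SVP and B3LYP-D3(BJ)/def2-SVP; the hydrogen member's barrier less the methyl member's makes a gap of +1.4 kcal/mol before the change and of +2.3 kcal/mol after, a move of 0.9 kcal/mol.

With 407 pairs of 380 reactions of this class counted, the same change of level moves a barrier by 7.0 kcal/mol in the median and a pair's gap by 0.7 kcal/mol, sizes without sign; eight of ten gaps move by 1.7 kcal/mol or less; of the 283 pairs whose gap is called at B3LYP/def2-SVP, the order at B3LYP-D3(BJ)/def2-SVP is the same in 221, the reverse in 13 and too close to call in 49; this pair is among those counted.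

As for a further pair of this class, the gap at B3LYP/def2-SVP stands for the gap at B3LYP-D3(BJ)/def2-SVP, give or take 1.7 kcal/mol in eight cases of ten; against a gap's 0.7 kcal/mol, a barrier's own median move is 7.0 kcal/mol: twice as much or more; how true either level is lies outside these numbers.

This pair's own move of the gap, 0.9 kcal/mol, lies within the 1.7 kcal/mol that covers eight cases of ten; the order of the two holds, with the methyl member the lower at B3LYP/def2-SVP as at B3LYP-D3(BJ)/def2-SVP.

How often such an estimate holds was counted on some computed cases of the class; for further cases it may hold less often.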